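I start with what is drawn. The reactant is `C[C@H]1[C@H](C)S1(=O)=O`, with labels `C[C@H:9]1[C@H:8](C)[S:5]1(=O)=O`. It holds a ring of three atoms. S5 carries two oxygen atoms outside the ring. C9 and C8 each carry one methyl group and one hydrogen. The products are `C/[CH:9]=[CH:8]/C` and `O=[S:5]=O`. So I know which bonds must go. C9-S5 breaks. C8-S5 breaks. C9-C8 rises to a double bond. Nothing new is attached to any atom; the sulfur simply leaves with its two oxygen atoms.

Now my questions. How high is the saddle point of this step? And which number do I mean when I say barrier? One saddle point can be quoted in several kinds of energy, so I fix a convention before I go on: the level is ωB97M-V/def2-TZVP//B3LYP-D3(BJ)/def2-SVP in the gas phase and the energies are given in electronic energy, unless something else is named; a barrier is counted from the reactant at its lowest located minimum.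

I begin with the bare value. The calculation finds a barrier in electronic energy above the reactant at its lowest located minimum at ωB97M-V/def2-TZVP//B3LYP-D3(BJ)/def2-SVP in the gas phase that comes to 29.2 kcal/mol.

Next I add the vibrations at rest. What does zero-point energy do? Here going from electronic energy to electronic energy with zero-point energy at B3LYP-D3(BJ)/def2-SVP in the gas phase lowers the barrier, counted from the reactant at its lowest located minimum, by 1.6 kcal/mol. I commit to that and move on.

Then the thermal terms. For the same saddle point I get a barrier in enthalpy above the reactant at its lowest located minimum at ωB97M-V/def2-TZVP//B3LYP-D3(BJ)/def2-SVP in the gas phase that comes to 27.7 kcal/mol.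

I take the next rung of the ladder. For this saddle point the computed value is a barrier in free energy (harmonic, 1 atm) above the reactant at its lowest located minimum at ωB97M-V/def2-TZVP//B3LYP-D3(BJ)/def2-SVP in the gas phase that comes to 26.8 kcal/mol.

What about the soft vibrations? I swap their treatment and keep everything else. That leaves a barrier in free energy (low modes after Grimme, 1 atm) above the reactant at its lowest located minimum at ωB97M-V/def2-TZVP//B3LYP-D3(BJ)/def2-SVP in the gas phase that comes to 26.9 kcal/mol.

One choice remains, the standard state. For a dissolved species the standard state of a free energy is a concentration of one mole per litre, in place of the pressure of one atmosphere used for a gas. I return to the harmonic treatment and change only this reference, and the computed result is a barrier in free energy (harmonic, 1 M) above the reactant at its lowest located minimum at ωB97M-V/def2-TZVP//B3LYP-D3(BJ)/def2-SVP in the gas phase that comes to 26.8 kcal/mol.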